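`CCOC(=O)/[CH:1]=[CH:8]/[CH2:3][B:6]1OCCO1>>CCOC(=O)[C@@H:1]([CH:8]=[CH2:3])[B:6]1OCCO1`

`Brc1ccc(/[CH:1]=[CH:8]/[CH2:3][B:6]2OCCO2)cc1>>Brc1ccc([C@H:1]([CH:8]=[CH2:3])[B:6]2OCCO2)cc1`

One class holds both reactions shown: taken from left to right as drawn, either one is a 1,3-borotropic shift of an allylboron compound.

The single change between the two structures is the group on C1: an ethoxycarbonyl group in the ethoxycarbonyl member, a 4-bromophenyl group in the 4-bromophenyl member. The left-hand side of each reaction is a three-carbon chain C1, C8, C3, with a double bond between C1 and C8 and with the boron atom B6, held in a five-membered ring with two oxygens, bonded to the end carbon C3. The right-hand side holds the same atoms, with B6 on C1 and a double bond between C8 and C3, C3 being a methylene end. In both members, B6-C1 is the new bond and B6-C3 breaks. C3-C8 rises to a double bond, and C8-C1 drops to a single bond. The changed group stands directly on C1, an atom whose bonds change, on both sides. On the left-hand side C1 is the alkene carbon at the end of the chain opposite boron; on the right-hand side C1 carries the changed group, B6, C8 and one hydrogen. In the ethoxycarbonyl member the atom bonded to C1 is the carbonyl carbon. In the 4-bromophenyl member it is a ring carbon, and the bromine stands on the ring carbon opposite that one.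

The level B3LYP-D3(BJ)/def2-SVP and electronic energy are common to the four reaction energies; both reaction energies are defined alike: the difference between the reactant and the product, each at its lowest located minimum, with the left-hand side subtracted; structures are not part of the comparison: reactants and products are the gas-phase ones in both media; lower means more negative or less positive, and a lower member is named only where the two differ by more than 1.0 kcal/mol. The reaction energies in the gas phase are 3.8 kcal/mol (the ethoxycarbonyl member) and 6.1 kcal/mol (the 4-bromophenyl member), so that the ethoxycarbonyl member lies 2.3 kcal/mol lower. In a conductor-like polarizable continuum model of toluene the ethoxycarbonyl member shows a reaction energy of 4.1 kcal/mol, the 4-bromophenyl member one of 6.3 kcal/mol, so that the ethoxycarbonyl member lies 2.2 kcal/mol lower. Run the 4-bromophenyl member's reaction forwards and the ethoxycarbonyl member's backwards, on paper: the energy of that exchange is the 4-bromophenyl member's reaction energy less the ethoxycarbonyl member's. The shifts from the gas phase to the conductor-like model of toluene are +0.3 kcal/mol (the ethoxycarbonyl member) and +0.2 kcal/mol (the 4-bromophenyl member); with its sign, the difference is +2.3 kcal/mol before and +2.2 kcal/mol after the change, 0.1 kcal/mol apart. Within the class (88 counted pairs from 89 reactions), the median shift of a reaction energy is 0.2 kcal/mol in size, the median change of a difference 0.2 kcal/mol; eight in ten differences change by 0.4 kcal/mol or less; for the 69 pairs that can be ranked in the gas phase, the ranking in the conductor-like model of toluene is the same in 69, reversed in none and too close to call in none; that count includes this pair. In the case of one more pair from this class, the difference in the gas phase serves as the estimate in the conductor-like model of toluene, to within 0.4 kcal/mol eight times out of ten; the ranking is kept in 69 of 69 ranked pairs; here the difference is no steadier than a single reaction energy, whose median shift is 0.2 kcal/mol against 0.2 kcal/mol; what is measured is the change of medium, not the error of the continuum model. The rule, applied to this pair, misses by 0.1 kcal/mol, within the 0.4 kcal/mol allowed; the ranking is the same both times: the ethoxycarbonyl member lies lower in the gas phase and in the conductor-like model of toluene.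

How often such an estimate holds was counted on some computed cases of the class; for further cases it may hold less often.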